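In `COC(=O)[c:7]1[n:10][n:11][c:4](C(=O)OC)[n:8][n:1]1` the six-membered ring holds four nitrogens and two carbons, and each of those carbons, C7 and C4, carries an ester group. No hydrogen stands on the ring. Going round it from C7, one path runs through N10 and N11 to C4 and the other through N1 and N8, so two nitrogens separate C7 from C4 on either side. The partner, `C[N+:9]#[C-:6]`, is methyl isocyanide: the methyl group sits on N9, which bears the formal positive charge, and the terminal C6, which bears the formal negative charge, is tied to N9 by a triple bond and to nothing else.

The step as drawn is `C[N+:9]#[C-:6].COC(=O)[c:7]1[n:10][n:11][c:4](C(=O)OC)[n:8][n:1]1>>COC(=O)[C@@:7]12[C:6](=[N:9]C)[C@@:4](C(=O)OC)([N:11]=[N:10]1)[N:8]=[N:1]2`.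

Read from left to right, C6 is the atom that takes on new partners, and it takes two: C6-C7 forms and C6-C4 forms in the same step, so one carbon comes to link the two ester-bearing ring carbons. No bond breaks. Each of C7 and C4 now has four neighbours, namely an ester carbon, C6 and two nitrogens, all joined by single bonds. The nitrogen pairs of the ring change with them, each becoming a unit of two doubly bonded nitrogens. In the product the six-membered ring is still present, and C6 closes two five-membered rings with it: C7, C6, C4, N11, N10 and C7, C6, C4, N8, N1. C6 keeps N9 as a doubly bonded neighbour, and N9 keeps its methyl group. Every atom of both reactants is present in the product.

How high, then, is the saddle point on the way to this product?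

No structure was relaxed in a solvent: each number there rests on single points at the gas-phase geometries and is set against the gas phase; energies are electronic, at B3LYP-D3(BJ)/def2-SVP, the barrier counted from the complex of the two partners; 0.5 kcal/mol or less counts as about the same. The calculation gives a barrier of 16.9 kcal/mol in the gas phase. The conductor-like model lowers the barrier by 2.0 kcal/mol in acetonitrile and lowers it by 1.0 kcal/mol in toluene. SMD lowers the barrier by 0.9 kcal/mol in acetonitrile and raises it by 0.2 kcal/mol in toluene: the second counts as about the same as in the gas phase. The two continuum models part most for toluene: SMD gives a barrier 1.2 kcal/mol higher than the conductor-like model. The charges are IAO charges.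

The labelled atoms are C6 and N9 of the isocyanide and C7, C4, N1, N8, N10 and N11 of the ring: at them C6-C7 and C6-C4 form, C6-N9 passes from a triple to a double bond, N1-N8 and N11-N10 rise to a double bond, and C7-N1, C7-N10, N8-C4 and C4-N11 drop to a single bond.

Signs aside, the labelled atoms bear about as much charge at the transition state as at the reactant end of the path. Of every 100 steps computed alike whose labelled atoms bear about as much charge, signs aside, at the transition state, acetonitrile in the conductor-like model lowers the barrier in 46, leaves it about the same in 36 and raises it in 18: this step is one of the 46 with the lower barrier; in SMD acetonitrile lowers this step's barrier.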